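`CC/[C:3]([CH:1]=[O:9])=[C:5](\C)[CH3:8]`

H8-O9 has to form and H8-C8 has to break, and both stand in the step as drawn: `CC/[C:3]([CH:1]=[O:9])=[C:5](\C)[CH3:8]>>CC/[C:3](=[CH:1]/[OH:9])[C:5](C)=[CH2:8]`. I read the reactant atom by atom. C8 is a methyl carbon on C5. C5 carries a second methyl group and is double-bonded to C3. C3 carries the ethyl group and C1. C1 is the aldehyde carbon and is double-bonded to O9. That gives me a chain of five heavy atoms: C8, C5, C3, C1, O9. H8 starts at one end of this chain and has to reach the other end. As drawn, from left to right, this step is a [1,5] sigmatropic shift of hydrogen from a methyl group, cis to the carbonyl group, to the oxygen of an enone or enal, giving a dienol.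

Now the product side. O9 holds the former H8 and is a hydroxyl oxygen on C1. C8 has given up H8 and is a methylene end on C5. C3 still holds the ethyl group. In the same step, C8-C5 rises to a double bond. C3-C1 rises to a double bond. C5-C3 drops to a single bond. C1-O9 drops to a single bond. I commit to this list of bonds and turn to the path. What the drawing leaves open is how high the step stands and where its top lies.

I need my terms in place. The level here is B3LYP-D3(BJ)/def2-SVP in the gas phase and the kind of energy electronic energy, save where another is named; a barrier is measured from the minimum at the reactant end of the path. The bond orders are of Wiberg's kind, in the IAO basis and the charges are IAO charges.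

How do H8-C8 and H8-O9 stand on the climb? At 26% of the stretch of the path in which the bonds change the electronic energy at B3LYP-D3(BJ)/def2-SVP in the gas phase is 18.3 kcal/mol above the minimum at the reactant end of the path, with H8-O9 at 1.55 Å (bond order 0.14), H8-C8 at 1.14 Å (0.76).

Now for the top of the path. Where does the transition state lie? 44% of the stretch of the path in which the bonds change lies before the transition state. How high is it? The calculation finds a barrier in electronic energy above the minimum at the reactant end of the path at B3LYP-D3(BJ)/def2-SVP in the gas phase that comes to 26.9 kcal/mol. Beside it I place a barrier in electronic energy above the minimum at the reactant end of the path at ωB97M-V/def2-TZVP//B3LYP-D3(BJ)/def2-SVP in the gas phase that comes to 29.6 kcal/mol. How far have the bond changes come there? Judged by how far the bond changes have come at the transition state, 53% on average (under 40% early, over 60% late), the transition state is central; the per cent of the stretch says where it lies on the way, which is another measure.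

I note the course of the bond changes. Along the path the bonds change in one stage.

How do H8-O9 and H8-C8 stand past the saddle point? At 96% of the stretch of the path in which the bonds change the electronic energy at B3LYP-D3(BJ)/def2-SVP in the gas phase is 13.8 kcal/mol above the minimum at the reactant end of the path, with H8-O9 at 0.98 Å (bond order 0.77), H8-C8 at 1.88 Å (0.07).

From the point at 96% of that stretch the energy has 4.2 kcal/mol yet to fall to the minimum at the product end of the path. The step as a whole carries a 9.6 kcal/mol reaction energy in electronic energy between the minima at the two ends of the path at B3LYP-D3(BJ)/def2-SVP in the gas phase.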